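In `Brc1ccc([C:10]([CH:8]=[C:6]=[O:5])=[O:1])cc1.CO[C:7]#[CH:9]>>CO[c:7]1[o:1][c:10](-c2ccc(Br)cc2)[cH:8][c:6](=[O:5])[cH:9]1` two bonds have to be made, O1-C7 and C6-C9, and every other change among the labelled atoms is a change of bond order. As drawn, from left to right, this step is a [4+2] cycloaddition of an alpha-oxoketene with an alkyne to a 4H-pyran-4-one. The alpha-oxoketene `Brc1ccc([C:10]([CH:8]=[C:6]=[O:5])=[O:1])cc1` carries its carbonyl oxygen O1 on C10. C10 also bears a phenyl ring, with a bromine atom at the ring position opposite the point of attachment, and C10 is joined to C8. C8 bears one hydrogen and is doubly bonded to the ketene carbon C6, which is doubly bonded in turn to O5. The open chain O1, C10, C8, C6 therefore has O1 and C6 as its two ends. The alkyne `CO[C:7]#[CH:9]` supplies the other two ring atoms, joined by a triple bond: C7 bears a methoxy group through its oxygen, and C9 is the terminal carbon with one hydrogen. The two molecules are joined end to end: O1 bonds to the methoxy-bearing C7, and C6 bonds to the hydrogen-bearing C9. Within the chain, C10-C8 rises to a double bond, while O1-C10 and C8-C6 each drop to a single bond. In the former alkyne, C7-C9 drops to a double bond. The product `CO[c:7]1[cH:9][c:6](=[O:5])[cH:8][c:10](-c2ccc(Br)cc2)[o:1]1` holds a new six-membered ring of O1, C7, C9, C6, C8 and C10, in which O1 is a ring oxygen linking C7, with its methoxy group, to C10, with its bromophenyl group, and C6 bears O5 as a ring carbonyl group. The geometries come from B3LYP-D3(BJ)/def2-SVP; the barriers, electronic energies in the gas phase, count from the separated molecules. Between B3LYP/def2-SVP and B3LYP-D3(BJ)/def2-SVP this step's barrier moves by -5.5 kcal/mol: from 8.1 kcal/mol to 2.6 kcal/mol. The class's own record, 127 steps computed alike: a median move of -6.0 kcal/mol, eight of ten from -6.9 kcal/mol to -5.2 kcal/mol: this step lies inside that span. For a next step of this class computed alike: add the class's median to the barrier at B3LYP/def2-SVP and allow for 0.9 kcal/mol: in eight of ten or more of these steps the sum lay that near the barrier at B3LYP-D3(BJ)/def2-SVP. For this step too the sum came within the allowance: 2.1 kcal/mol, 0.5 kcal/mol from its barrier at B3LYP-D3(BJ)/def2-SVP; without the median added the miss is 5.5 kcal/mol; this step is itself among the 127 steps counted.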